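`C=C/[CH:8]=[N+:4](/C)[O-:9].C[C:6](C)=[CH:7]C(=O)C(F)(F)F`

The ring of five atoms in which the bonds change runs C8, N4, O9, C6 and C7, and the step as drawn is `C=C/[CH:8]=[N+:4](/C)[O-:9].C[C:6](C)=[CH:7]C(=O)C(F)(F)F>>C=C[C@H:8]1[N:4](C)[O:9][C:6](C)(C)[C@@H:7]1C(=O)C(F)(F)F`. As drawn, from left to right, this step is a 1,3-dipolar cycloaddition of a nitrone to an alkene.

Reading the structures, N4 carries a formal positive charge and a methyl group, O9 carries the formal negative charge, and C8 bears the vinyl group, which stays outside the ring. On the other partner, C6 holds two methyl groups and C7 holds the trifluoroacetyl group. C8-C7 and O9-C6 are the two new bonds. C8-N4 drops to a single bond, and so does C7-C6. The saddle point of this step has the endo shape, with the carbonyl of the trifluoroacetyl group s-cis to the reacting C7-C6 double bond.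

One saddle point, then, and three questions about it. How high is the barrier? From which starting point is it counted? What happens to the number when the geometries stay put and the method for the energy changes?

To begin with a plain convention, unless something else is named, an energy here is an electronic energy at ωB97M-V/def2-TZVP on geometries from B3LYP-D3(BJ)/def2-SVP in the gas phase and a barrier is counted from the separated molecules. On that footing the calculation gives a barrier of 5.2 kcal/mol in electronic energy above the separated molecules at ωB97M-V/def2-TZVP//B3LYP-D3(BJ)/def2-SVP in the gas phase.

The two molecules can also meet and form a complex, which is the minimum at the reactant end of the path. Starting the count there, the same saddle point stands at a barrier of 14.7 kcal/mol in electronic energy above the complex of the two partners at ωB97M-V/def2-TZVP//B3LYP-D3(BJ)/def2-SVP in the gas phase.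

How far apart do the two starting points lie? Counted from the complex of the two partners the barrier in electronic energy at B3LYP-D3(BJ)/def2-SVP in the gas phase is 13.9 kcal/mol higher than counted from the separated molecules. The depth of the complex is no sharp number here: in a double-zeta basis close partners borrow each other's basis functions, and that lowers both the complex and the transition state by a few kcal/mol against the separated molecules.

Now the structures stay as they are, and only the method for the energy changes. Side by side, the barrier in electronic energy above the separated molecules in the gas phase, always with the saddle point and the minima on both sides as optimised at B3LYP-D3(BJ)/def2-SVP, comes to 2.1 kcal/mol at B3LYP-D3(BJ)/def2-SVP, 13.8 kcal/mol at B3LYP/6-31G(d), 6.3 kcal/mol at PBE0-D3(BJ)/def2-TZVP, 9.2 kcal/mol at ωB97X-D/def2-TZVP and 5.2 kcal/mol at ωB97M-V/def2-TZVP.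

Each of these can also be read as a shift, one at a time. For the first comparison, set against B3LYP-D3(BJ)/def2-SVP, B3LYP/6-31G(d)//B3LYP-D3(BJ)/def2-SVP raises the barrier, counted from the separated molecules, by 11.7 kcal/mol; both barriers are in electronic energy in the gas phase. Next, set against B3LYP-D3(BJ)/def2-SVP, PBE0-D3(BJ)/def2-TZVP//B3LYP-D3(BJ)/def2-SVP raises the barrier, counted from the separated molecules, by 4.2 kcal/mol; both barriers are in electronic energy in the gas phase. For the third, set against B3LYP-D3(BJ)/def2-SVP, ωB97X-D/def2-TZVP//B3LYP-D3(BJ)/def2-SVP raises the barrier, counted from the separated molecules, by 7.1 kcal/mol; both barriers are in electronic energy in the gas phase.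

Where does the step lead? The ring closes to `C=C[C@@H:8]1[C@@H:7](C(=O)C(F)(F)F)[C:6](C)(C)[O:9][N:4]1C`, an isoxazolidine-type ring of N4, O9, C6, C7 and C8 that keeps the vinyl group on C8 and the trifluoroacetyl group on C7.

The calculation reports a reaction energy that comes to -15.1 kcal/mol in electronic energy between the minima at the two ends of the path at ωB97M-V/def2-TZVP//B3LYP-D3(BJ)/def2-SVP in the gas phase. The same path has a reaction energy that comes to -4.0 kcal/mol in electronic energy between the minima at the two ends of the path at B3LYP-D3(BJ)/def2-SVP in the gas phase.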